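Let us begin with the groups around the reacting atoms in `CC(C)(C)[N+:2](=[CH2:3])[O-:1].N#CC[CH:8]=[CH2:9]>>CC(C)(C)[N:2]1[CH2:3][CH2:9][C@H:8](CC#N)[O:1]1`. On the left, N2 carries a tert-butyl group and the positive formal charge, O1 is bonded to N2 and carries the negative formal charge, and C3 is a methylene end joined to N2 by a double bond. In the partner, C9 is a methylene end, and C8 bears the cyanomethyl group. Two bonds form, C3-C9 and O1-C8. C3-N2 drops to a single bond, and C9-C8 drops to a single bond.

The step drawn here, read from left to right, is a 1,3-dipolar cycloaddition of a nitrone to an alkene.

In the calculation, the saddle point and the minima on both sides are optimised at B3LYP-D3(BJ)/def2-SVP, and every other level is a single point on those geometries. This saddle point is endo, and its reacting atoms form a ring of five atoms. How high does it stand at the level of the geometry? What does each of the other levels give for it? And how far does each of those numbers lie from the first one?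

We write a convention on the board: unless something else is named, an energy here is an electronic energy at B3LYP-D3(BJ)/def2-SVP in the gas phase and a barrier is counted from the separated molecules. Our starting number is a barrier of 7.6 kcal/mol above the separated molecules, in electronic energy at B3LYP-D3(BJ)/def2-SVP in the gas phase. Now we walk through the other levels, one at a time. First on our list comes a barrier of 16.0 kcal/mol above the separated molecules, in electronic energy at B3LYP/6-31G(d)//B3LYP-D3(BJ)/def2-SVP in the gas phase. With the other basis set, we write down a barrier of 16.6 kcal/mol above the separated molecules, in electronic energy at B3LYP/def2-SVP//B3LYP-D3(BJ)/def2-SVP in the gas phase. The next name on the list brings a barrier of 12.9 kcal/mol above the separated molecules, in electronic energy at M06-2X/6-311+G(d,p)//B3LYP-D3(BJ)/def2-SVP in the gas phase. The last one brings a barrier of 14.7 kcal/mol above the separated molecules, in electronic energy at ωB97X-D/def2-TZVP//B3LYP-D3(BJ)/def2-SVP in the gas phase.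

Now the reaction energies, in the same sequence. For the level of the geometry, the calculation has a reaction energy that comes to -31.9 kcal/mol between the separate, relaxed molecules of the two sides, in electronic energy at B3LYP-D3(BJ)/def2-SVP in the gas phase. Beside it we write a reaction energy that comes to -28.4 kcal/mol between the separate, relaxed molecules of the two sides, in electronic energy at B3LYP/6-31G(d)//B3LYP-D3(BJ)/def2-SVP in the gas phase. Then comes a reaction energy that comes to -26.7 kcal/mol between the separate, relaxed molecules of the two sides, in electronic energy at B3LYP/def2-SVP//B3LYP-D3(BJ)/def2-SVP in the gas phase. The two remaining levels give a reaction energy that comes to -35.7 kcal/mol between the separate, relaxed molecules of the two sides, in electronic energy at M06-2X/6-311+G(d,p)//B3LYP-D3(BJ)/def2-SVP in the gas phase, and a reaction energy that comes to -32.9 kcal/mol between the separate, relaxed molecules of the two sides, in electronic energy at ωB97X-D/def2-TZVP//B3LYP-D3(BJ)/def2-SVP in the gas phase.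

Back to the barriers, and to the distance of each level from our starting number. We keep the sequence of the list. For the first entry, from B3LYP-D3(BJ)/def2-SVP to B3LYP/6-31G(d)//B3LYP-D3(BJ)/def2-SVP the barrier, counted from the separated molecules, rises by 8.4 kcal/mol; both barriers are in electronic energy in the gas phase. The dispersion term has an entry of its own on the board: at B3LYP-D3(BJ)/def2-SVP, in electronic energy, the D3(BJ) dispersion term lowers the barrier, counted from the separated molecules, by 9.0 kcal/mol. Moving along the list, from B3LYP-D3(BJ)/def2-SVP to M06-2X/6-311+G(d,p)//B3LYP-D3(BJ)/def2-SVP the barrier, counted from the separated molecules, rises by 5.3 kcal/mol; both barriers are in electronic energy in the gas phase. And for the final entry, from B3LYP-D3(BJ)/def2-SVP to ωB97X-D/def2-TZVP//B3LYP-D3(BJ)/def2-SVP the barrier, counted from the separated molecules, rises by 7.1 kcal/mol; both barriers are in electronic energy in the gas phase.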